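Notes for later on this one step. Start at the reactant end of the path, before any bond has started to change. The reaction as drawn: `[CH:7]#[N+:8][CH2-:5].CC(C)C(=O)[CH:6]=[CH2:1]>>CC(C)C(=O)[C@H:6]1[CH:7]=[N:8][CH2:5][CH2:1]1`. As drawn, from left to right, this step is a 1,3-dipolar cycloaddition of a nitrile ylide to an alkene.

Left side, two partners. The nitrile ylide `[CH:7]#[N+:8][CH2-:5]` is a chain of three heavy atoms. C7 carries one hydrogen, N8 stands between the two carbons with the formal plus charge, and C5 is a methylene end with the formal minus charge. As drawn, a triple bond ties C7 to N8 and a single bond ties N8 to C5. This partner bears no substituent: both of its carbons carry hydrogens alone, beyond the chain itself.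

The alkene `[CH2:1]=[CH:6]C(=O)C(C)C` has its double bond between C6 and C1. C1 is a methylene end with two hydrogens. C6 carries one hydrogen and the carbonyl carbon of a ketone group, and the other side of that carbonyl carbon holds an isopropyl group. The ketone group is the one substituent next to the reacting atoms, and it stands on C6.

Now the changes, read off the drawing. Two bonds form. C7-C6 is a new bond, joining the hydrogen-bearing end of the ylide to the alkene carbon that holds the ketone group. C5-C1 is the other new bond, joining the methylene end of the ylide to the methylene end of the alkene. No bond breaks outright. C6-C1 drops to a single bond. The triple bond of the ylide appears as a double bond in the product, and the formal charges are gone.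

The product `CC(C)C(=O)[C@H:6]1[CH:7]=[N:8][CH2:5][CH2:1]1` holds a five-membered ring with one nitrogen in it. Going round that ring from C6, the atoms are C7, N8, C5 and C1, and C1 closes back onto C6. C6 keeps the ketone group as a substituent outside the ring and has a defined configuration as drawn. In the transition state, the ketone's carbonyl group is s-cis to the reacting double bond C6-C1.

How far a bond has come means the share that it has made of its change in Wiberg bond order between the path's two ends; energies are electronic, at B3LYP-D3(BJ)/def2-SVP, in the gas phase, counted from the complex of the two partners. 4.8 kcal/mol up to the saddle point, -62.1 kcal/mol from end to end of the path. The saddle point has C7-C6 at 2.54 Å (bond order 0.17) and C5-C1 at 2.36 Å (bond order 0.28). The 166 steps of its class, computed alike, have a median of 23% for how far the two forming bonds have come at the saddle point, and eight of ten lie between 17% and 27%; here it is 22% on the mean: this step lies inside that span. Up to a reaction energy of -61.9 kcal/mol, their median, these steps make up the more downhill half, with saddle points at a median of 22%; the other half at 24%: in this class the bonds have come less far at the saddle points of the more downhill steps; this step is of the more downhill half. Over 87 classes computed alike the classes' saddle points lie at a median of 27% in the most downhill third of the classes, by their median reaction energies (-107.9 kcal/mol to -31.5 kcal/mol), of 39% in the middle third and of 51% in the third at the uphill end (-9.5 kcal/mol to +39.7 kcal/mol); this step's class, at -61.9 kcal/mol, stands in the first third; for related steps textbooks know this direction, the more downhill the earlier the saddle point, as the Hammond postulate. Within 6 points of the median of this step's class: there lie eight of ten or more of its steps, and so much a next step of the class has to allow for; less far the more downhill that next step is. For steps of this kind the more reliable ωB97M-V/def2-TZVP puts the reaction energy about 8 kcal/mol lower than B3LYP-D3(BJ)/def2-SVP does, which would make it about -70 kcal/mol for this step. At ωB97M-V/def2-TZVP the median reaction energy for this step's class would be about -70 kcal/mol in place of -61.9 kcal/mol.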